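Groups first, straight off the drawing of `N#C[C:5]#[C:8][CH2:2][B:3]1OCCO1.CC[CH:6]=[O:1]>>CC[C@H:6]([C:5](C#N)=[C:8]=[CH2:2])[O:1][B:3]1OCCO1`: C5 carries a cyano group, C6 carries an ethyl group and a hydrogen, and B3 belongs to a ring of five atoms, namely the boron, two oxygens and two carbons.

The step drawn here, read from left to right, is a propargylboration of an aldehyde, in which the far end of the triple bond takes the carbonyl carbon over a ring of six.

The left side holds two molecules. One is the alkyne `N#C[C:5]#[C:8][CH2:2][B:3]1OCCO1`, with a methylene, C2, standing between the carbon-carbon triple bond and the boron. The other is propanal, `CC[CH:6]=[O:1]`, whose carbonyl group is made of C6 and O1. The right side holds one molecule, the allene `C=C=C(C#N)[C@@H](CC)OB1OCCO1`.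

C5-C6 forms, joining the alkyne carbon that bears the cyano group to the carbonyl carbon. B3-O1 forms, joining the boron to the carbonyl oxygen. C2-B3 breaks, taking the boron off the methylene. O1-C6 drops to a single bond, C5-C8 drops to a double bond, and C8-C2 rises to a double bond. The boron starts with one carbon and two oxygens on it and ends with three oxygens. C5, C8 and C2 make up the allene, with C8 as its middle carbon and C2 as its methylene end. C6 is a stereocentre on the right, drawn as a single configuration.

Both reaction energies are taken between the separate, relaxed molecules of the two sides, the reactant side's energy being taken off the product side's; geometries, harmonic frequencies and energies are all computed at B3LYP-D3(BJ)/def2-SVP in the gas phase; throughout this class two molecules become one; ideal gases, 1 atm for each species, 298.15 K: so the free energies are defined; the entropy term is the step's change of entropy times minus the temperature, and entropy that is lost gives that term a plus sign. This step has an electronic reaction energy of -40.2 kcal/mol; in free energy it stands at -22.3 kcal/mol: a correction of +17.9 kcal/mol. Two molecules end as one, so free motion has turned into vibration: the entropy term alone comes to +15.3 kcal/mol; zero-point energy and thermal enthalpy account for the other +2.6 kcal/mol of the correction. Taking every class together, over 30,148 computed steps in which two molecules become one, none larger than 28 non-hydrogen atoms, +18.1 kcal/mol is the median correction, and from +16.0 kcal/mol to +19.8 kcal/mol lie four in five; for a step whose class is not counted, that gives the rule by the count of molecules: electronic reaction energy plus 18.1 kcal/mol, margin 2.1 kcal/mol. The margin is too narrow for some kinds of joining, though, whose correction is only about 15 kcal/mol. Within the class, over 48 counted steps, the correction has its median at +16.4 kcal/mol; +14.9 kcal/mol to +17.6 kcal/mol holds four of five; this step lies over that range. For a further step of the class: add 16.4 kcal/mol to its electronic reaction energy to obtain the one in free energy; margin 1.5 kcal/mol (that range's widest reach from the median: at least four in five of the counted corrections are inside that margin); a margin here is on the correction alone, not on the reaction energy's own accuracy. On this step the rule by the count of molecules gives -22.1 kcal/mol against -22.3 kcal/mol computed: 0.2 kcal/mol apart, inside the count's margin of 2.1 kcal/mol. The class's rule on this step: -40.2 kcal/mol plus 16.4 kcal/mol gives -23.8 kcal/mol, which lies 1.5 kcal/mol from the computed -22.3 kcal/mol, inside the class's margin of 1.5 kcal/mol; of the two the rule by the count of molecules lands nearer; since the class's margin is the longer side of the class's range, a step beyond the end nearer the median can still lie inside that margin.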